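We begin with the ring of atoms in which the bonds change, and for that we write the step on the board: `C[C:8](C)=[N+:4]=[N-:3].COC(=O)CC[C:2]#[CH:6]>>COC(=O)CC[C:2]1=[CH:6][C:8](C)(C)[N:4]=[N:3]1`. At the saddle point the reacting atoms form a ring of five: C8, N4 and N3 from `CC(C)=[N+]=[N-]`, with C2 and C6 from `C#CCCC(=O)OC`. The step drawn here, read from left to right, is a 1,3-dipolar cycloaddition of a diazo compound to an alkyne.

Let us read the drawing. C8 carries the two methyl groups, N4 bears the positive formal charge and N3 the negative one. C6 is the alkyne carbon with the hydrogen, and C2 carries the chain that ends in the methyl ester. Two bonds form, C8-C6 and N3-C2. C8-N4 is double on the left and single on the right, and C6-C2 is triple on the left and double on the right.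

The saddle point and the minima on both sides are optimised at B3LYP-D3(BJ)/def2-SVP, and every other level is a single point on those geometries. How high is the barrier at each of these levels? And what is the energy of the whole step at each?

For the numbers, unless something else is named, barriers are counted from the separated molecules and given in electronic energy, in the gas phase, at B3LYP-D3(BJ)/def2-SVP. The calculation gives the step a barrier of 7.6 kcal/mol at B3LYP-D3(BJ)/def2-SVP in the gas phase, in electronic energy, above the separated molecules. The single points begin with a barrier of 11.3 kcal/mol at B3LYP-D3(BJ)/def2-TZVP//B3LYP-D3(BJ)/def2-SVP in the gas phase, in electronic energy, above the separated molecules. Next on the board we write a barrier of 10.6 kcal/mol at PBE0-D3(BJ)/def2-TZVP//B3LYP-D3(BJ)/def2-SVP in the gas phase, in electronic energy, above the separated molecules. Then comes a barrier of 10.0 kcal/mol at M06-2X/6-31G(d)//B3LYP-D3(BJ)/def2-SVP in the gas phase, in electronic energy, above the separated molecules. Beside it goes a barrier of 11.2 kcal/mol at M06-2X/6-311+G(d,p)//B3LYP-D3(BJ)/def2-SVP in the gas phase, in electronic energy, above the separated molecules. The last entry is a barrier of 11.6 kcal/mol at ωB97X-D/def2-SVP//B3LYP-D3(BJ)/def2-SVP in the gas phase, in electronic energy, above the separated molecules.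

Now the far end of the path, with the product set against the two reactants, in the same order of levels. We start from a -57.8 kcal/mol reaction energy at B3LYP-D3(BJ)/def2-SVP in the gas phase, in electronic energy, between the separate, relaxed molecules of the two sides. The next two entries are a -52.8 kcal/mol reaction energy at B3LYP-D3(BJ)/def2-TZVP//B3LYP-D3(BJ)/def2-SVP in the gas phase, in electronic energy, between the separate, relaxed molecules of the two sides and a -62.7 kcal/mol reaction energy at PBE0-D3(BJ)/def2-TZVP//B3LYP-D3(BJ)/def2-SVP in the gas phase, in electronic energy, between the separate, relaxed molecules of the two sides. Then we write a -63.5 kcal/mol reaction energy at M06-2X/6-31G(d)//B3LYP-D3(BJ)/def2-SVP in the gas phase, in electronic energy, between the separate, relaxed molecules of the two sides and a -59.0 kcal/mol reaction energy at M06-2X/6-311+G(d,p)//B3LYP-D3(BJ)/def2-SVP in the gas phase, in electronic energy, between the separate, relaxed molecules of the two sides. The column closes with a -63.7 kcal/mol reaction energy at ωB97X-D/def2-SVP//B3LYP-D3(BJ)/def2-SVP in the gas phase, in electronic energy, between the separate, relaxed molecules of the two sides.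

Back to the barriers, where we now take each single point against the number from the optimisation, and we keep the order of the column. We start at the top: set against B3LYP-D3(BJ)/def2-SVP, B3LYP-D3(BJ)/def2-TZVP//B3LYP-D3(BJ)/def2-SVP raises the barrier, counted from the separated molecules, by 3.7 kcal/mol; both barriers are in electronic energy in the gas phase. One line down, set against B3LYP-D3(BJ)/def2-SVP, PBE0-D3(BJ)/def2-TZVP//B3LYP-D3(BJ)/def2-SVP raises the barrier, counted from the separated molecules, by 3.0 kcal/mol; both barriers are in electronic energy in the gas phase. On the next line, set against B3LYP-D3(BJ)/def2-SVP, M06-2X/6-31G(d)//B3LYP-D3(BJ)/def2-SVP raises the barrier, counted from the separated molecules, by 2.4 kcal/mol; both barriers are in electronic energy in the gas phase. Beneath that, set against B3LYP-D3(BJ)/def2-SVP, M06-2X/6-311+G(d,p)//B3LYP-D3(BJ)/def2-SVP raises the barrier, counted from the separated molecules, by 3.6 kcal/mol; both barriers are in electronic energy in the gas phase. And on the bottom line, set against B3LYP-D3(BJ)/def2-SVP, ωB97X-D/def2-SVP//B3LYP-D3(BJ)/def2-SVP raises the barrier, counted from the separated molecules, by 4.0 kcal/mol; both barriers are in electronic energy in the gas phase.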